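The forecaster could see the structures, the bonds that change, the level and the medium, and it could see no number of the calculation. The step as drawn is `[N-:4]=[N+:3]=[O:7].COC(OC)[CH:5]=[C:9](C)C>>COC(OC)[C@H:5]1[O:7][N:3]=[N:4][C:9]1(C)C`. The step drawn here, read from left to right, is a 1,3-dipolar cycloaddition of nitrous oxide to an alkene. Partner A is `[N-:4]=[N+:3]=[O:7]`, which bears N3, N4 and O7, and partner B is `COC([CH:5]=[C:9](C)C)OC`, which bears C5 and C9. In partner B, C5 carries the carbon with the two methoxy groups, and C9 carries two methyl groups. Two bonds form, O7-C5 and N4-C9, and the product holds a ring of five atoms: C5, O7, N3, N4 and C9. C5-C9 drops to a single bond, and O7-N3 drops to a single bond.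

What barrier should these structures give? The forecaster reasoned that nitrous oxide was a poor dipole. It reasoned that the linear molecule would have to bend on the way to the transition state. The forecaster judged the alkene an encumbered partner. The forecaster inferred its figure for the barrier from these two judgements.

What lengths and what kind of transition state should come with it? The forecaster expected the two methyl groups on C9 to stand in the way of N4. The forecaster expected C5 to be the easier end to reach. It reasoned that a partial bond from nitrogen to carbon should be intrinsically longer than one from oxygen to carbon. The forecaster expected O7-C5 to be the shorter contact and N4-C9 the longer one. The forecaster concluded that the transition state should lie midway between reactants and product.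

How far apart do the reacting atoms stand in the optimised structure? The calculation locates a saddle point with a single imaginary frequency of 440i cm-1, and the reacting atoms stand in a ring of five atoms there. The path has a single stage. On the oxygen side of partner A, the optimised structure has O7-C5 at 2.10 Å at the transition state. The forecast of 2.05 Å for O7-C5 came out 0.05 Å too short, which counts as a hit. On the nitrogen side, the same structure has N4-C9 at 2.02 Å. The forecast of 2.45 Å for N4-C9 came out 0.43 Å too long. Both contacts take part in the motion across the saddle point. O7-C5 makes up 47% of the stretching of the two forming bonds in the imaginary mode, and N4-C9 makes up 53% of the stretching of the two forming bonds in the imaginary mode.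

How far have the bonds come at this point of the path? The far end of the path gives the measure, with O7-C5 at 1.43 Å at the product end of the path and N4-C9 at 1.49 Å. The charges are IAO charges and the bond orders are of Wiberg's kind, in the IAO basis, at B3LYP-D3(BJ)/def2-SVP. The forming bonds stand at O7-C5 with a bond order of 0.33 at the transition state and N4-C9 with a bond order of 0.41. Among the bonds already present, the structure has O7-N3 with a bond order of 1.39, C5-C9 with a bond order of 1.43 and N4-N3 with a bond order of 2.09. O7-C5 has made 35% of its change in bond order, and N4-C9 has made 44% of its change in bond order. The two forming bonds have made 40% of their change in bond order on average. The two forming bonds come with a synchronicity of 0.88 at the transition state. The blind forecast that the transition state would be central does not hold: this is an early transition state.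

What does it cost to bring the two partners to this shape, and what comes back? What follows is electronic energy at ωB97M-V/def2-TZVP on geometries from B3LYP-D3(BJ)/def2-SVP in the gas phase, with each barrier counted from the separated molecules, wherever nothing else is named. The frontier orbitals are the place to start, with the HOMO of partner B at -6.6 eV at B3LYP-D3(BJ)/def2-SVP and the LUMO of partner A at -0.5 eV at B3LYP-D3(BJ)/def2-SVP. The gap from the HOMO of partner A to the LUMO of partner B at B3LYP-D3(BJ)/def2-SVP, 9.7 eV, is larger than the gap from the HOMO of partner B to the LUMO of partner A at B3LYP-D3(BJ)/def2-SVP, 6.1 eV. On the movement of charge between the partners, partner B has given up 0.17 e of charge at the transition state, and partner A has taken up 0.17 e of charge at the transition state.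

Bending the partners comes at a price. The electronic distortion energy of partner A at B3LYP-D3(BJ)/def2-SVP in the gas phase, 34.8 kcal/mol, is larger than that of partner B, 11.4 kcal/mol. Against that stands an electronic interaction energy of -23.0 kcal/mol between the two distorted partners at the transition state at B3LYP-D3(BJ)/def2-SVP in the gas phase. The 34.8 kcal/mol of electronic energy to distort partner A, the 11.4 kcal/mol of electronic energy to distort partner B and the electronic interaction energy of -23.0 kcal/mol between them add up to the barrier of 23.2 kcal/mol in electronic energy above the separated molecules at B3LYP-D3(BJ)/def2-SVP in the gas phase.

The whole step, from the separate molecules to the product, carries a reaction energy that comes to -16.0 kcal/mol between the separate, relaxed molecules of the two sides, in electronic energy at ωB97M-V/def2-TZVP//B3LYP-D3(BJ)/def2-SVP in the gas phase. The height of the climb comes last, as a barrier that comes to 28.5 kcal/mol above the separated molecules, in electronic energy at ωB97M-V/def2-TZVP//B3LYP-D3(BJ)/def2-SVP in the gas phase. The blind forecast of 27.0 kcal/mol for the barrier in electronic energy above the separated molecules at ωB97M-V/def2-TZVP//B3LYP-D3(BJ)/def2-SVP in the gas phase came out 1.5 kcal/mol too low, which counts as a hit.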